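What did the forecaster have to go on? I start there. It saw two drawn molecules, the list of bonds that change, and the level and medium asked for. It saw no energy, no optimised geometry, no orbital.

I set out the structures for myself. For names, partner A is `[O-:5][N+:2]#[C:4]C(F)(F)F`, which bears N2, C4 and O5, and partner B is `O=C1[CH:9]=[CH:7]C(=O)C(F)=C1`, which bears C7 and C9. In partner A the atoms run in a chain, and the trifluoromethyl group sits on C4. In partner B both C7 and C9 bear a hydrogen, and each is bonded to a carbonyl carbon of the six-membered ring. The fluorine sits on the other double bond of that ring. Two bonds form, C4-C7 and O5-C9. The product `O=C1C(F)=CC(=O)[C@@H]2ON=C(C(F)(F)F)[C@H]12` then has a five-membered ring fused to the six-membered one.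

Now the forecaster's line of thought. The forecaster reasoned that the trifluoromethyl group would leave partner A short of electron density. It reasoned that the double bond of partner B, between two carbonyl groups, would be short of it as well. With both partners alike in this, the orbital pairing was expected to be less than ideal. Bringing two molecules into one should cost freedom of motion on top of the electronic climb, and the forecaster thought that the free-energy barrier would come out moderate. The forecaster mistook the carbon end of partner A for the nucleophilic one, which in a nitrile oxide is the oxygen. On the forecaster's premise, the carbon-carbon contact should be the tighter of the two at the saddle point, and the carbon-oxygen contact was expected to be longer. The forecaster assumed that turning two pi bonds into two sigma bonds would release much energy. The transition state should then lie on the reactant side.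

I turn to the calculated geometry. The reacting atoms close a ring of five at the saddle point. The optimised saddle point has a C4-C7 distance of 2.17 Å at the transition state. On that length, the forecast of 2.15 Å for C4-C7 came out 0.02 Å too short, which counts as a hit. The second contact I check is the one to oxygen, where I find an O5-C9 distance of 2.35 Å. The forecast of 2.45 Å for O5-C9 came out 0.10 Å too long, which counts as a hit.

Next I ask how high the climb is. A convention comes in here: energies are given in free energy (harmonic, 1 M) at PBE0-D3(BJ)/def2-TZVP//B3LYP-D3(BJ)/def2-SVP in the gas phase, unless something else is named, and a barrier is counted from the separated molecules. The calculation gives a barrier in free energy (harmonic, 1 M) above the separated molecules at PBE0-D3(BJ)/def2-TZVP//B3LYP-D3(BJ)/def2-SVP in the gas phase that comes to 21.5 kcal/mol. For the height, then, the blind forecast of 19.0 kcal/mol for the barrier in free energy (harmonic, 1 M) above the separated molecules at PBE0-D3(BJ)/def2-TZVP//B3LYP-D3(BJ)/def2-SVP in the gas phase came out 2.5 kcal/mol too low.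

One question is left, namely where the saddle point sits on the way. A definition is needed: by bond order is meant the Wiberg bond order in the IAO basis, by charge the IAO charge, at B3LYP-D3(BJ)/def2-SVP. In these terms, the two forming bonds have made 27% of their change in bond order on average at the transition state. As to its place on the path, the blind forecast that the transition state would be early holds: the saddle point is early.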